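The forecaster thought at once of a shift of the furan carbon along the cyano group. Let us put the drawing on the board: `c1c[c:1]([C:5]#[N:3])co1>>c1c[c:1]([N+:3]#[C-:5])co1`. In the reactant `[N:3]#[C:5][c:1]1ccoc1` the ring carbon C1 holds the cyano carbon C5, and N3 sits at the outer end. In the product `[C-:5]#[N+:3][c:1]1ccoc1` the group is turned round. C5-C1 breaks and N3-C1 forms, and the three reacting atoms make a ring of three at the saddle point.

How did the reasoning go from there? The forecaster pictured C1 bridging C5 and N3 almost evenly while the cyano unit swings round. It reasoned that the old bond would already be stretched beyond a normal bond, and that the new bond would be forming but still long. For the height, the forecaster assumed a typical barrier for the reverse rearrangement of an aryl compound, and it reasoned that the energy cost of going from the nitrile to the isocyanide should be added on top. On the position, the forecaster judged that a climb toward the less stable side should push the saddle point toward the product.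

Now we turn to the calculation, geometry to begin with. It gives C5-C1 measuring 1.42 Å at the reactant end of the path, and it gives N3-C1 measuring 1.37 Å at the product end of the path. Those are the two ordinary bonds that frame the change. In between, the three-membered arrangement shows lengths of 1.78 Å for N3-C1 and 1.59 Å for C5-C1 at the transition state.

How far have the bonds changed there? A word on terms: by bond order is meant the Wiberg bond order in the IAO basis, by charge the IAO charge, at B3LYP-D3(BJ)/def2-SVP. The calculation gives N3-C1 with a bond order of 0.44 at the transition state and C5-C1 with a bond order of 0.75. In terms of progress, the two forming and breaking bonds have made 36% of their change in bond order on average. We also note that the path runs in one stage.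

Where does the charge sit? At the start the calculation gives C1 with a charge of -0.10 e at the reactant end of the path and C5 with a charge of 0.13 e. In the bridged structure it gives C1 with a charge of 0.03 e at the transition state and C5 with a charge of -0.06 e.

Then the energies, and here we need a convention: what follows is electronic energy at ωB97M-V/def2-TZVP on geometries from B3LYP-D3(BJ)/def2-SVP in the gas phase wherever nothing else is named, with each barrier counted from the minimum at the reactant end of the path. For the shift the calculation gives a barrier of 59.1 kcal/mol in electronic energy above the minimum at the reactant end of the path at ωB97M-V/def2-TZVP//B3LYP-D3(BJ)/def2-SVP in the gas phase. Across the whole step it gives a reaction energy of 22.3 kcal/mol in electronic energy between the minima at the two ends of the path at ωB97M-V/def2-TZVP//B3LYP-D3(BJ)/def2-SVP in the gas phase.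

We can now go through the guesses one at a time. On the forming bond, the blind forecast of 1.80 Å for N3-C1 at the transition state came out 0.02 Å too long, which counts as a hit. On the breaking bond, the forecast of 1.86 Å for C5-C1 came out 0.27 Å too long. On the height, the blind forecast of 61.0 kcal/mol for the barrier in electronic energy above the minimum at the reactant end of the path at ωB97M-V/def2-TZVP//B3LYP-D3(BJ)/def2-SVP in the gas phase came out 1.9 kcal/mol too high, which counts as a hit. On where the saddle point lies along the path, the blind forecast that the transition state would be late does not hold: the transition state is early.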